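`C[C@@H:4]1[CH:5]=[C:2](c2ccco2)[CH2:9][C:6]1=[O:8]>>C/[CH:4]=[CH:5]/[C:2](c1ccco1)=[CH2:9].[C-:6]#[O+:8]`

`C[C@H:4]1[CH:5]=[C:2](C=O)[CH2:9][C:6]1=[O:8]>>C/[CH:4]=[CH:5]/[C:2](C=O)=[CH2:9].[C-:6]#[O+:8]`

The two reactions shown share their class: either one, taken from left to right as drawn, is a cheletropic loss of carbon monoxide from a cyclic ketone to a diene.

The 2-furyl member and the formyl member share one skeleton: each left-hand side is a single molecule, a cyclic ketone with a five-membered carbon ring. The ring runs from C6 through C4, C5, C2 and C9 and closes back on C6; C6 carries O8, C4 carries a methyl group, and C5 and C2 are joined by a double bond. Each right-hand side holds two molecules, an open-chain diene and carbon monoxide. In both reactions C4-C6 and C9-C6 break, and the ring is gone. C4-C5 rises to a double bond, C2-C9 rises to a double bond, and C5-C2 drops to a single bond. C6-O8, a double bond on the left, is a triple bond on the right, with a formal negative charge on C6 and a formal positive charge on O8. The one group changed is the substituent on C2: a 2-furyl group in the 2-furyl member, a formyl group in the formyl member. On both sides it sits directly on C2, an atom of C5-C2 and C2-C9. C2 itself holds neither of the breaking bonds; it stands next to C9, one end of C9-C6.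

For both members the reaction energy is taken between the separate, relaxed molecules of the two sides, right-hand side less left-hand side; reaction energies are ranked with their signs, the more negative being the lower, and not ranked at 1.0 kcal/mol or less apart; the reaction energies compared are electronic ones, from the single level B3LYP-D3(BJ)/def2-SVP; the same structures, those optimised in the gas phase, are used in both media.

The 2-furyl member's reaction energy in the gas phase amounts to 31.7 kcal/mol, the formyl member's to 28.5 kcal/mol, so that the formyl member lies 3.2 kcal/mol lower.

In a conductor-like polarizable continuum model of acetonitrile, 33.7 kcal/mol is computed as the reaction energy of the 2-furyl member, 31.5 kcal/mol as that of the formyl member, so that the formyl member lies 2.2 kcal/mol lower.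

Run the formyl member's reaction forwards and the 2-furyl member's backwards, on paper: the energy of that exchange is the formyl member's reaction energy less the 2-furyl member's.

Putting the conductor-like model of acetonitrile in place of the gas phase shifts the 2-furyl member's reaction energy by +2.0 kcal/mol and the formyl member's by +3.0 kcal/mol; the difference was -3.2 kcal/mol and becomes -2.2 kcal/mol: a change of 1.0 kcal/mol.

In this class, where 320 pairs of 264 reactions are counted, one reaction energy shifts by 2.3 kcal/mol and a pair's difference by 0.4 kcal/mol (median sizes); in eight pairs out of ten the difference changes by 0.9 kcal/mol at most; for the 192 pairs that can be ranked in the gas phase, the ranking in the conductor-like model of acetonitrile is the same in 175, reversed in none and too close to call in 17; this pair is part of that count.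

Given a further pair from this class, the difference in the gas phase serves as the estimate in the conductor-like model of acetonitrile, to within 0.9 kcal/mol eight times out of ten; the lower member stays the lower in 175 of 192 pairs that can be ranked; single reaction energies are shifted at least twice as much, 2.3 kcal/mol against 0.4 kcal/mol in the median; agreement between the two settings is counted; the accuracy of the continuum model is a separate matter.

For this pair the rule is off by 1.0 kcal/mol, a miss outside the 0.9 kcal/mol that covers eight pairs in ten; the ranking is the same both times: the formyl member lies lower in the gas phase and in the conductor-like model of acetonitrile.

How often such an estimate holds was counted on some computed cases of the class; for further cases it may hold less often.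

B3LYP-D3(BJ)/def2-SVP puts the gas-phase reaction energies too high: on the same geometries ωB97M-V/def2-TZVP gives +26.7 kcal/mol for the 2-furyl member and +24.5 kcal/mol for the formyl member.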